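The reactant `C[C:6](=[C:8](\N)O)/[CH:2]=[CH:5]/N` is an open chain of four reacting carbons. C8, at one end, bears an amino group and a hydroxyl group and is drawn with a double bond to C6. C6 carries a methyl group and is joined by a single bond to C2. C2 is drawn with a double bond to C5, and C5, the other end of the chain, bears an amino group. In the product `C[C:6]1=[CH:2][CH:5](N)[C:8]1(N)O` the two ends are joined, so the four carbons make up a four-membered ring. Four bonds are involved. C8-C5 forms. C8-C6 drops to a single bond. C6-C2 rises to a double bond. C2-C5 drops to a single bond. The reacting atoms at the transition state form a ring of four atoms.

From the structures alone a forecaster reasoned as follows. The forecaster pictured a thermal ring closure of four electrons with both ends turning in the same sense. It reasoned that only a single bond-forming event takes place, so that no intermediate would appear and the path should run in one stage. The forecaster judged the closure to be strongly uphill, since a small ring would replace an open conjugated chain. The forecaster inferred that the transition state should therefore be late and should look like the ring. For the barrier, the forecaster thought that the cost of building the ring would be raised by the groups on the two ends. It reasoned that these same groups could ease the transition state slightly.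

The path is now followed from the reactant end, with the distance between the two chain ends as the thing to watch. On the energies, unless something else is named, an energy here is an electronic energy at B3LYP-D3(BJ)/def2-SVP in the gas phase, and a barrier is counted from the minimum at the reactant end of the path. On the measure of bonding, the bond orders are of Wiberg's kind, in the IAO basis. On the way to the top, at 26% of the stretch of the path in which the bonds change the electronic energy at B3LYP-D3(BJ)/def2-SVP in the gas phase is 35.9 kcal/mol above the minimum at the reactant end of the path, with C8-C5 at 2.44 Å (bond order 0.17). What is the height of the top itself? The calculation gives a barrier of 42.1 kcal/mol in electronic energy above the minimum at the reactant end of the path at B3LYP-D3(BJ)/def2-SVP in the gas phase. Beside it stands a barrier of 41.4 kcal/mol in electronic energy above the minimum at the reactant end of the path at ωB97M-V/def2-TZVP//B3LYP-D3(BJ)/def2-SVP in the gas phase. On the height: the blind forecast of 39.0 kcal/mol for the barrier in electronic energy above the minimum at the reactant end of the path at B3LYP-D3(BJ)/def2-SVP in the gas phase came out 3.1 kcal/mol too low.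

Where on the path does this top lie? The calculation finds that the transition state comes at 47% of the stretch of the path in which the bonds change. On the position: the blind forecast that the transition state would be late does not hold: judged by how far the bond changes have come, the transition state is central. The next thing to look at is the ring bond on the product side of the top, where at 76% of the stretch of the path in which the bonds change the electronic energy at B3LYP-D3(BJ)/def2-SVP in the gas phase is 32.2 kcal/mol above the minimum at the reactant end of the path, with C8-C5 at 1.82 Å (bond order 0.75). There remains the question of how the bond changes are spread along the path. On the shape of the path: the blind forecast that the path would run in one stage holds: along the path the bonds change in one stage.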